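I start with the ring of six atoms in which the bonds change, and I write the step down as drawn: `Br[C:4]([CH:9]=[CH2:1])=[CH2:7].COC[C:6](C)=[S:8]>>COC[C@:6]1(C)[CH2:1][CH:9]=[C:4](Br)[CH2:7][S:8]1`. I walk round the ring: C1, C9, C4, C7, S8, C6, and back to C1. C1 and C7 are the two methylene ends of the four-carbon unit. C4 carries the bromine. C6 carries a methyl group and the methoxymethyl group, and it is double-bonded to S8. Now I commit to the changes. C1-C6 forms. C7-S8 forms. C9-C4 rises to a double bond. C1-C9 drops to a single bond. C4-C7 drops to a single bond. C6-S8 drops to a single bond. The saddle point of this step is exo, with methoxymethyl as the reference group. The step drawn here, read from left to right, is a hetero-Diels-Alder reaction of a diene with a thiocarbonyl compound.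

That settles the bonds. The height is still open. How high is the barrier? From which starting point do I count it? What happens to the value when I change the level on the same structures? I take these one at a time, and I fix my convention now. The setting, unless another is named: electronic energy, ωB97M-V/def2-TZVP//B3LYP-D3(BJ)/def2-SVP, the gas phase, with a barrier measured from the separated molecules.

I begin with the two molecules apart. In the calculation the step has a barrier that comes to 12.4 kcal/mol above the separated molecules, in electronic energy at ωB97M-V/def2-TZVP//B3LYP-D3(BJ)/def2-SVP in the gas phase. The two partners can also meet and form a complex. I move my zero there. The computed step now has a barrier that comes to 14.8 kcal/mol above the complex of the two partners, in electronic energy at ωB97M-V/def2-TZVP//B3LYP-D3(BJ)/def2-SVP in the gas phase. How far apart do the two zeros lie on the level of the geometry? Counted from the complex of the two partners the barrier in electronic energy at B3LYP-D3(BJ)/def2-SVP in the gas phase is 4.3 kcal/mol higher than counted from the separated molecules. The depth of the complex is no sharp number here: in a double-zeta basis close partners borrow each other's basis functions, and that lowers both the complex and the transition state by a few kcal/mol against the separated molecules.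

I keep that in mind and turn to the level of theory. The geometries stay fixed from here on. What does each level give? Level after level on the same structures (the saddle point and the minima on both sides, from B3LYP-D3(BJ)/def2-SVP), the barrier in electronic energy above the separated molecules in the gas phase reads 5.4 kcal/mol at B3LYP-D3(BJ)/def2-SVP, 5.2 kcal/mol at B3LYP-D3(BJ)/6-31G(d), 9.1 kcal/mol at B3LYP-D3(BJ)/def2-TZVP, 4.3 kcal/mol at PBE0-D3(BJ)/def2-SVP and 12.4 kcal/mol at ωB97M-V/def2-TZVP. I set two of them against the level of the geometry. With B3LYP-D3(BJ)/def2-SVP as the reference, B3LYP-D3(BJ)/6-31G(d)//B3LYP-D3(BJ)/def2-SVP moves the barrier, counted from the separated molecules, by no more than 0.2 kcal/mol, in electronic energy in the gas phase: the two values count as about the same. With B3LYP-D3(BJ)/def2-SVP as the reference, B3LYP-D3(BJ)/def2-TZVP//B3LYP-D3(BJ)/def2-SVP gives a barrier, counted from the separated molecules, that is 3.7 kcal/mol higher, in electronic energy in the gas phase.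

Where does the step lead? The product is `COC[C@:6]1(C)[CH2:1][CH:9]=[C:4](Br)[CH2:7][S:8]1`, a ring of six atoms with bromine on C4. I have two readings left for this end of the path. The step has a reaction energy that comes to -33.7 kcal/mol between the minima at the two ends of the path, in electronic energy at B3LYP-D3(BJ)/def2-SVP in the gas phase. The path has a reaction energy that comes to -37.4 kcal/mol between the minima at the two ends of the path, in electronic energy at ωB97M-V/def2-TZVP//B3LYP-D3(BJ)/def2-SVP in the gas phase.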